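`N#CC[C:5](=[O:8])[CH:9]=[C:4]=[O:10].[CH2:2]=[O:1]>>N#CC[C:5]1=[CH:9][C:4](=[O:10])[O:1][CH2:2][O:8]1`

`Brc1ccc([C:5]([CH:9]=[C:4]=[O:10])=[O:8])cc1.[CH2:2]=[O:1]>>Brc1ccc([C:5]2=[CH:9][C:4](=[O:10])[O:1][CH2:2][O:8]2)cc1`

The pair shown is made of two reactions of a single class: from left to right as drawn, a [4+2] cycloaddition of an alpha-oxoketene with a carbonyl compound to a 1,3-dioxin-4-one each time.

The single change between the two structures is the group on C5: a cyanomethyl group in the cyanomethyl member, a 4-bromophenyl group in the 4-bromophenyl member. On the left-hand side of each reaction stand two molecules. One is the alpha-oxoketene, in which C5 carries O8 as a ketone oxygen and is joined through C9 to the ketene carbon C4, which bears O10. The other is formaldehyde, with its carbon C2 and its oxygen O1. On the right-hand side stands one molecule, and its new ring has six atoms. Read from O8, that ring runs through C2, O1, C4 and C9 to C5, with O10 outside it as the carbonyl oxygen on C4. Two bonds form in both reactions: O8-C2 and C4-O1. No bond is drawn as broken. O8-C5, C2-O1 and C9-C4 each drop to a single bond, and C5-C9 rises to a double bond. The changed group sits on C5 on each side, an atom whose bonds change: it is joined there through its methylene carbon in the cyanomethyl member, and through a benzene ring carbon para to the bromine in the 4-bromophenyl member.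

A reaction energy is, for both members, the difference between the separate, relaxed molecules of the two sides, left-hand side subtracted from right-hand side; neither the kind of energy nor the medium changes: each number is an electronic reaction energy in the gas phase; reaction energies are ranked with their signs, the more negative being the lower, and not ranked at 1.0 kcal/mol or less apart; at neither level is a structure relaxed again: reactants and products stand as optimised at B3LYP-D3(BJ)/def2-SVP.

For the reaction energy at B3LYP-D3(BJ)/def2-SVP the calculation returns -34.0 kcal/mol for the cyanomethyl member and -36.7 kcal/mol for the 4-bromophenyl member, so that the 4-bromophenyl member lies 2.7 kcal/mol lower.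

At ωB97M-V/def2-TZVP, -33.0 kcal/mol is computed as the reaction energy of the cyanomethyl member, -34.9 kcal/mol as that of the 4-bromophenyl member: the 4-bromophenyl member is lower in reaction energy by 1.9 kcal/mol.

The difference, the 4-bromophenyl member's reaction energy less the cyanomethyl member's, is what a formal exchange would cost or give: the 4-bromophenyl member's reaction forwards together with the cyanomethyl member's backwards.

The cyanomethyl member's reaction energy shifts by +1.0 kcal/mol between B3LYP-D3(BJ)/def2-SVP and ωB97M-V/def2-TZVP; the 4-bromophenyl member's shifts by +1.8 kcal/mol; that takes the difference from -2.7 kcal/mol to -1.9 kcal/mol: a change of 0.8 kcal/mol.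

In this class, where 824 pairs of 468 reactions are counted, 0.6 kcal/mol is the median size of a difference's change, 1.3 kcal/mol that of a reaction energy's shift; in eight pairs out of ten the change is 1.4 kcal/mol or less; of 551 pairs with a lower member at B3LYP-D3(BJ)/def2-SVP, that member is still the lower at ωB97M-V/def2-TZVP in 472, the other one in 1, and the call is too close in 78; that count includes this pair.

For a pair of the class that was not counted, carry the difference at B3LYP-D3(BJ)/def2-SVP over unchanged; eight times out of ten the difference at ωB97M-V/def2-TZVP lies within 1.4 kcal/mol of that; the lower member stays the lower in 472 of 551 pairs that can be ranked; the 0.6 kcal/mol of a difference compares with 1.3 kcal/mol for a reaction energy on its own: at least double; agreement between the two settings is counted; the accuracy of either level is a separate matter.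

Carried over unchanged, this pair's difference would be off by 0.8 kcal/mol, within the 1.4 kcal/mol allowed; the ranking is the same both times: the 4-bromophenyl member lies lower at B3LYP-D3(BJ)/def2-SVP and at ωB97M-V/def2-TZVP.

How often such an estimate holds was counted on some computed cases of the class; for further cases it may hold less often.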